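Let us put both molecules on the board and read what sits where. The first is `[O:4]=[CH:7][NH2:1]`, a small amide: C7 carries the doubly bonded oxygen O4, the amino nitrogen N1 and one hydrogen. The second is `C#[C:3][CH:10](C=C)[NH2:2]`. Here C10 is the busy carbon: it carries the ethynyl group through C3, a vinyl group, and the amino nitrogen N2, and H2 is one of the hydrogens on N2.

On the product side we have `[H]/[N:2]=[CH:10]/C=C` and `C#[C:3][CH:7]([OH:4])[NH2:1]`. Reading across, the ethynyl group changes its partner. C3-C10 breaks and C7-C3 forms. The hydrogen moves as well: H2-N2 breaks and O4-H2 forms. What remains is bookkeeping of bond orders in the drawings: C10-N2 rises to a double bond, and C7-O4 drops to a single bond. N1 stays on C7 throughout and is the one labelled atom outside the ring; the other six named atoms, C7, C3, C10, N2, H2 and O4, form a ring at the transition state.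

So we have questions for the path. Where do the atoms stand at the reactant end of the stretch in which the bonds change? Where does the transition state lie? Do the carbon transfer and the hydrogen transfer go side by side, or one after the other? And how high is the climb?

Two conventions, said once. For the energies, unless something else is named, an energy here is an electronic energy at B3LYP-D3(BJ)/def2-SVP in the gas phase, and a barrier is counted from the complex of the two partners. For the bonding, the charges are IAO charges and the bond orders are of Wiberg's kind, in the IAO basis.

We start at the reactant end and look at the four bonds around the ring, the two carbon-carbon contacts of the ethynyl carbon and the two contacts of the hydrogen: at 1% of the stretch of the path in which the bonds change the electronic energy at B3LYP-D3(BJ)/def2-SVP in the gas phase is 25.6 kcal/mol above the complex of the two partners, with C7-C3 at 2.39 Å (bond order 0.07), O4-H2 at 1.74 Å (0.07), C3-C10 at 1.61 Å (0.91), H2-N2 at 1.02 Å (0.85).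

Now we walk on toward the top. The thing to watch is again the ethynyl carbon between its two carbon neighbours, and the hydrogen between nitrogen and oxygen. In the calculation, at 49% of that stretch the energy is 63.4 kcal/mol, with C7-C3 at 1.88 Å (bond order 0.52), O4-H2 at 1.51 Å (0.18), C3-C10 at 2.09 Å (0.39), H2-N2 at 1.07 Å (0.71).

Where is the saddle point relative to this? The computed path says that the transition state comes at 53% of the stretch of the path in which the bonds change. As for its character, judged by how far the bond changes have come, the transition state is central.

Next the question of sequence. We take the old carbon-carbon bond against the old bond to hydrogen, and find that along the path H2-N2 lags behind C3-C10. Then the new carbon-carbon bond against that same bond to hydrogen: along the path H2-N2 lags behind C7-C3. For the two bonds of the hydrogen itself, H2-N2 and O4-H2 are about equally far along at the transition state. Does the path pause anywhere between the two transfers? On this, the path has a single stage.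

That leaves the height of the climb. The path we have walked has a 63.8 kcal/mol barrier in electronic energy above the complex of the two partners at B3LYP-D3(BJ)/def2-SVP in the gas phase. On the same geometries, the second method gives a 68.8 kcal/mol barrier in electronic energy above the complex of the two partners at ωB97M-V/def2-TZVP//B3LYP-D3(BJ)/def2-SVP in the gas phase.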